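`COC(OC)/[CH:8]=[S+:1]/[O-:9].C[C:7]#[C:2]Br`

Start with the ring of five reacting atoms at the saddle point: C8, S1, O9, C2 and C7. Every bond that changes in this step lies in that ring. You read the reaction like this: `COC(OC)/[CH:8]=[S+:1]/[O-:9].C[C:7]#[C:2]Br>>COC(OC)[C@H:8]1[S:1][O:9][C:2](Br)=[C:7]1C`.

What do you have on the left? One partner, `COC(/[CH:8]=[S+:1]/[O-:9])OC`, is a chain of three atoms: C8 is doubly bonded to S1, and S1 carries O9. S1 bears a formal plus charge and O9 a formal minus charge. C8 holds one hydrogen and a dimethoxymethyl group. The other partner, `C[C:7]#[C:2]Br`, is an alkyne: C7 and C2 share a triple bond, C7 bears a methyl group and C2 bears a bromine atom.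

Which end meets which? The ends of the chain are C8 and O9, and the ends of the triple bond are C7 and C2. As drawn, C8 meets C7, the carbon with the methyl group, and O9 meets C2, the carbon with the bromine atom. Two bonds form in this step: C8-C7 and O9-C2.

And what becomes of the multiple bonds? C8-S1 drops to a single bond. C7-C2 drops to a double bond. S1 takes on no new neighbour, and the drawn product shows no formal charge on S1 or O9.

What do you get on the right? The product, `COC(OC)[C@H:8]1[S:1][O:9][C:2](Br)=[C:7]1C`, is a five-membered ring of one sulfur, one oxygen and three carbons. O9 links S1 to C2, and C8 links S1 to C7. C8 now has four different neighbours: hydrogen, the dimethoxymethyl group, S1 and C7. It is drawn as a stereocentre.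

How high is the pass to that saddle point?

Each number in a solvent rests on single points at the gas-phase geometries, in electronic energy at B3LYP-D3(BJ)/def2-SVP, and is set against the gas phase; the barrier is counted from the complex of the two partners; up to 0.5 kcal/mol counts as about the same. For this step the calculation finds a barrier of 20.0 kcal/mol in the gas phase. For acetonitrile, the conductor-like model raises the barrier by 1.1 kcal/mol; SMD raises it by 0.2 kcal/mol: the second counts as about the same as in the gas phase. For toluene, the conductor-like model raises the barrier by 0.6 kcal/mol; SMD raises it by 0.1 kcal/mol: the second counts as about the same as in the gas phase. Acetonitrile and toluene leave the barrier about where the other does, 0.5 kcal/mol apart, both in the conductor-like model. The bromine atom and the methyl group lie outside the five reacting atoms. By charge is meant the IAO charge. The labelled atoms are C8, S1 and O9 of the chain and C7 and C2 of the triple bond: C8-C7 and O9-C2 form between them, C8-S1 drops to a single bond and C7-C2 drops to a double bond. The labelled atoms bear 0.47 e less charge, whatever its sign, at the transition state than at the reactant end of the path. Take 100 steps computed alike whose labelled atoms bear over 0.10 e less charge, signs aside, at the transition state: acetonitrile in the conductor-like model lowers the barrier in 31 of them, leaves it about the same in 35 and raises it in 34; this step is among the 34 with the higher barrier; in SMD acetonitrile leaves this step's barrier about the same. This step's gas-phase barrier is better taken from ωB97M-V/def2-TZVP, which on the same geometries gives 27.7 kcal/mol.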